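Bonds to sort out in `[H]/[N:4]=[C:6](\C)[O:1][CH2:2][CH3:3]>>[CH2:3]=[CH2:2].C[C:6]([NH2:4])=[O:1]`: N4-H3 forms, while H3-C3 and O1-C2 break. Three more bonds change in the same step: C2-C3 rises to a double bond, C6-O1 rises to a double bond, and C6-N4 drops to a single bond.

Reading the reactant `[H]/[N:4]=[C:6](\C)[O:1][CH2:2][CH3:3]` for myself: C6 carries a methyl group, a double bond to N4 and a single bond to O1. O1 holds the ethyl group through C2, and H3 sits on its methyl end, C3. Hydrogen H3 has to travel from C3 to N4, and the two carbons leave as `[CH2:3]=[CH2:2]`, with `C[C:6]([NH2:4])=[O:1]` remaining. At the saddle point the reacting atoms form a ring of six atoms: N4, H3, C3, C2, O1 and C6.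

The saddle point and the minima on both sides were optimised at B3LYP-D3(BJ)/def2-SVP in gas phase. Every other level here is a single point on those structures. Open questions for these notes: how high is the barrier at the level of the geometry, what do the other two levels give, and how far does each of them sit from that first number?

To start, energies are given in electronic energy at B3LYP-D3(BJ)/def2-SVP in the gas phase, unless something else is named, and a barrier is counted from the minimum at the reactant end of the path. The calculation puts this step at a 43.9 kcal/mol barrier in electronic energy above the minimum at the reactant end of the path at B3LYP-D3(BJ)/def2-SVP in the gas phase. Next comes a 44.2 kcal/mol barrier in electronic energy above the minimum at the reactant end of the path at B3LYP/def2-SVP//B3LYP-D3(BJ)/def2-SVP in the gas phase. The remaining entry for this saddle point is a 48.5 kcal/mol barrier in electronic energy above the minimum at the reactant end of the path at ωB97M-V/def2-TZVP//B3LYP-D3(BJ)/def2-SVP in the gas phase.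

Now the two ends of the path. For this step there is a reaction energy in electronic energy between the minima at the two ends of the path at B3LYP-D3(BJ)/def2-SVP in the gas phase that comes to 3.6 kcal/mol. Next to it stands a reaction energy in electronic energy between the minima at the two ends of the path at B3LYP/def2-SVP//B3LYP-D3(BJ)/def2-SVP in the gas phase that comes to 2.5 kcal/mol. The remaining entry is a reaction energy in electronic energy between the minima at the two ends of the path at ωB97M-V/def2-TZVP//B3LYP-D3(BJ)/def2-SVP in the gas phase that comes to 4.0 kcal/mol.

Back to the barrier, and to the shifts, taken in the same order. For the dispersion term, at B3LYP-D3(BJ)/def2-SVP, in electronic energy, the D3(BJ) dispersion term moves the barrier, counted from the minimum at the reactant end of the path, by 0.3 kcal/mol, which counts as about the same. The other shift is worth writing down as well: set against B3LYP-D3(BJ)/def2-SVP, ωB97M-V/def2-TZVP//B3LYP-D3(BJ)/def2-SVP raises the barrier, counted from the minimum at the reactant end of the path, by 4.7 kcal/mol, both in electronic energy in the gas phase.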